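`C[C:3](=[O:5])[N:4](C)[Si:6](C)(C)c1ccncc1`

On the left, Si6 carries two methyl groups and a pyridine ring and is bonded to N4. N4 carries a methyl group and is joined to C3, which bears a methyl group of its own and a double bond to O5. The reaction as drawn is `C[C:3](=[O:5])[N:4](C)[Si:6](C)(C)c1ccncc1>>C/[C:3]([O:5][Si:6](C)(C)c1ccncc1)=[N:4]\C`.

As drawn, from left to right, this step is a 1,3-shift of a silyl group from nitrogen to oxygen.

Which bonds change? Si6-O5 forms and Si6-N4 breaks. N4-C3 rises to a double bond, and C3-O5 drops to a single bond.

How high should the barrier be? The forecaster pictured a single concerted shift with silicon bonded to oxygen and nitrogen at once. It reasoned that silicon would tolerate this five-coordinate arrangement. The forecaster argued that the pyridine ring should draw electron density from silicon and lower the barrier somewhat. It thought that partly disrupting the amide would keep the barrier above trivial. The forecaster judged that a strong silicon-oxygen bond forming against a weaker silicon-nitrogen bond should keep the climb within bounds.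

Where should the product lie? The forecaster reasoned that the stronger silicon-oxygen bond would favour the product. It thought that losing the carbonyl double bond and the amide delocalization would cost some stability. The forecaster concluded that the bond-strength term should slightly win and put the product below the reactant.

What does the calculation find for the climb? Energies are given in electronic energy at ωB97M-V/def2-TZVP//B3LYP-D3(BJ)/def2-SVP in the gas phase, unless something else is named, and a barrier is counted from the reactant at its lowest located minimum. The shift faces a barrier of 13.3 kcal/mol in electronic energy above the reactant at its lowest located minimum at ωB97M-V/def2-TZVP//B3LYP-D3(BJ)/def2-SVP in the gas phase. For the height of this climb, the blind forecast of 23.0 kcal/mol for the barrier in electronic energy above the reactant at its lowest located minimum at ωB97M-V/def2-TZVP//B3LYP-D3(BJ)/def2-SVP in the gas phase came out 9.7 kcal/mol too high.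

Does the kind of energy matter? Zero-point energy comes first, with a barrier of 12.5 kcal/mol in electronic energy with zero-point energy above the reactant at its lowest located minimum at ωB97M-V/def2-TZVP//B3LYP-D3(BJ)/def2-SVP in the gas phase. Enthalpy comes next, with a barrier of 12.3 kcal/mol in enthalpy above the reactant at its lowest located minimum at ωB97M-V/def2-TZVP//B3LYP-D3(BJ)/def2-SVP in the gas phase. Going from electronic energy to enthalpy at B3LYP-D3(BJ)/def2-SVP in the gas phase lowers the barrier, counted from the reactant at its lowest located minimum, by 1.1 kcal/mol.

The free energy of activation is the difference in free energy between the transition state and the reactant, the quantity that enters a rate expression. The harmonic treatment gives a barrier of 12.7 kcal/mol in free energy (harmonic, 1 atm) above the reactant at its lowest located minimum at ωB97M-V/def2-TZVP//B3LYP-D3(BJ)/def2-SVP in the gas phase. Going from electronic energy to free energy (harmonic, 1 atm) at B3LYP-D3(BJ)/def2-SVP in the gas phase moves the barrier, counted from the reactant at its lowest located minimum, by 0.6 kcal/mol, which counts as about the same. The low modes after Grimme give a barrier of 12.7 kcal/mol in free energy (low modes after Grimme, 1 atm) above the reactant at its lowest located minimum at ωB97M-V/def2-TZVP//B3LYP-D3(BJ)/def2-SVP in the gas phase. The other standard state gives a barrier of 12.7 kcal/mol in free energy (harmonic, 1 M) above the reactant at its lowest located minimum at ωB97M-V/def2-TZVP//B3LYP-D3(BJ)/def2-SVP in the gas phase. With both of these treatments, the calculation has a barrier of 12.7 kcal/mol in free energy (low modes after Grimme, 1 M) above the reactant at its lowest located minimum at ωB97M-V/def2-TZVP//B3LYP-D3(BJ)/def2-SVP in the gas phase.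

From where is the climb counted? The minimum at the reactant end of the path is a starting point of its own, and from it the calculation has a barrier of 13.3 kcal/mol in electronic energy above the minimum at the reactant end of the path at ωB97M-V/def2-TZVP//B3LYP-D3(BJ)/def2-SVP in the gas phase.

Where does the step lead? The step carries a reaction energy of 2.4 kcal/mol in electronic energy between the minima at the two ends of the path at ωB97M-V/def2-TZVP//B3LYP-D3(BJ)/def2-SVP in the gas phase. The molecules show a reaction energy of 2.4 kcal/mol in electronic energy between the separate, relaxed molecules of the two sides at ωB97M-V/def2-TZVP//B3LYP-D3(BJ)/def2-SVP in the gas phase. The minima also show a reaction energy of 4.1 kcal/mol in electronic energy between the minima at the two ends of the path at B3LYP-D3(BJ)/def2-SVP in the gas phase. The blind forecast of -3.0 kcal/mol for the reaction energy in electronic energy between the separate, relaxed molecules of the two sides at ωB97M-V/def2-TZVP//B3LYP-D3(BJ)/def2-SVP in the gas phase came out 5.4 kcal/mol too low.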